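The bonds to be made and broken are read from `C[S:4]C.C[C:5](=[O:3])[O:7][OH:6]>>C[S:4](C)=[O:6].C[C:5]([OH:3])=[O:7]`: S4-O6 and H6-O3 form, while O6-H6 and O6-O7 break. The step drawn here, read from left to right, is an oxidation of a sulfide or thiophene at sulfur by a peracid. The sulfide is dimethyl sulfide, `C[S:4]C`, in which S4 is a neutral divalent sulfur that carries two methyl groups and has no bond to oxygen. The peracid is peracetic acid, `C[C:5](=[O:3])[O:7][OH:6]`. Its carbon C5 carries a methyl group, a double bond to O3 and a single bond to O7. O7 is joined to O6 by the peroxide single bond, and O6 carries H6, the one hydrogen on oxygen in either reactant. Neither molecule bears a formal charge. The bonds of the three methyl groups stay as drawn on both sides of the reaction. Of the atoms of the peracid, O6 alone passes to the sulfide, and the link between S4 and O6 joins the two reactants. H6 stays with the fragment that contains C5, where it passes from O6 to O3, and both of these oxygens belong to the same starting molecule. At C5 the two carbon-oxygen bonds exchange their drawn orders: C5-O3 drops to a single bond and O7-C5 rises to a double bond. The products are dimethyl sulfoxide, `C[S:4](C)=[O:6]`, in which S4 now bears O6 by a drawn double bond beside its two methyl groups, and acetic acid, `C[C:5](=[O:7])[OH:3]`, in which O3 now bears the former H6 and O7 is the carbonyl oxygen. Counted from the separated molecules: electronic energies, gas phase, geometries from B3LYP-D3(BJ)/def2-SVP throughout. At B3LYP/def2-SVP this step's barrier is 8.0 kcal/mol, at B3LYP-D3(BJ)/def2-SVP 4.8 kcal/mol: a move by -3.2 kcal/mol. The class's own record, 68 steps computed alike: a median move of -3.8 kcal/mol, eight of ten from -5.6 kcal/mol to -3.2 kcal/mol: this step lies at the upper edge of that span. A next step of this class computed alike: its barrier at B3LYP/def2-SVP plus the class's median, give or take 1.8 kcal/mol, is what to expect at B3LYP-D3(BJ)/def2-SVP: it held in eight of ten or more of these steps. On this step itself 8.0 kcal/mol with the median added gives 4.2 kcal/mol, 0.6 kcal/mol from the 4.8 kcal/mol at B3LYP-D3(BJ)/def2-SVP: within that allowance; with nothing added the two barriers lie 3.2 kcal/mol apart; this step is itself among the 68 steps counted.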